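In `CC(C)(C)[N:7]=[N+:3]=[N-:6].FC(F)(F)[C:5]#[CH:8]>>CC(C)(C)[n:7]1[n:3][n:6][cH:8][c:5]1C(F)(F)F`, a tert-butyl group sits on N7 and a trifluoromethyl group sits on C5. As drawn, from left to right, this step is a 1,3-dipolar cycloaddition of an azide to an alkyne. The azide `CC(C)(C)[N:7]=[N+:3]=[N-:6]` is an unbranched chain of three nitrogen atoms running N7, N3, N6; as drawn, N3 carries a formal positive charge and N6 a formal negative charge. The alkyne `[CH:8]#[C:5]C(F)(F)F` has its triple bond between C5 and C8, and C8, the terminal carbon, bears one hydrogen. Two new bonds must form: N7-C5 joins the substituted end of the azide to the substituted alkyne carbon, and N6-C8 joins the unsubstituted end of the azide to the terminal carbon. The product `CC(C)(C)[n:7]1[n:3][n:6][cH:8][c:5]1C(F)(F)F` holds a new five-membered ring of N7, N3, N6, C8 and C5, in which N7 bears the tert-butyl group, C5 the trifluoromethyl group and C8 its hydrogen, while N3 and N6 now carry no formal charge. The two barriers are taken from the separated molecules; one level serves throughout, B3LYP-D3(BJ)/def2-SVP in the gas phase, for geometries and harmonic frequencies too; in this class two molecules meet at the saddle point. Zero-point energy is what a molecule's vibrations keep at absolute zero; a barrier takes in its change from starting point to saddle point. +1.0 kcal/mol: that is the correction of this step, whose barrier is 9.7 kcal/mol in electronic energy and 10.7 kcal/mol with zero-point energy. 177 steps of the class are counted: their median correction is +0.7 kcal/mol, and four of five run from +0.5 kcal/mol to +0.9 kcal/mol; this step's correction lies over that range. With 0.7 kcal/mol added, the electronic barrier met the barrier with zero-point energy within 0.2 kcal/mol in at least four of five counted steps; the same serves for a further step of the class. 9.7 kcal/mol plus 0.7 kcal/mol makes 10.4 kcal/mol; computed: 10.7 kcal/mol; the gap, 0.3 kcal/mol, lies outside the margin.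

How often such an estimate holds was counted on some computed cases of the class; for further cases it may hold less often.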